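What sits on the reacting atoms? The drawing has to be read before anything else: `C[N:5]1[CH2:2][C@:6](C)(Oc2ccccc2)[C:4]1=O>>C[N:5]=[C:4]=O.C[C:6](Oc1ccccc1)=[CH2:2]`. The reactant is a four-membered ring of N5, C2, C6 and C4. N5 carries a methyl group, C2 is a methylene carbon, C4 carries the carbonyl oxygen, and C6 carries both a methyl group and a phenoxy group. Across the ring, C6-C4 breaks and C2-N5 breaks. On the product side, C6-C2 rises to a double bond in the alkene, and N5-C4 rises to a double bond in the isocyanate. As drawn, from left to right, this step is a [2+2] cycloreversion of a beta-lactam to an alkene and an isocyanate.

That much the structures give. They leave open what a careful reader has to ask: how high is the saddle point between these two sides, and how far does that number depend on the level of theory? The saddle point and the minima on both sides were optimised at B3LYP-D3(BJ)/def2-SVP in the gas phase, and every other level here is a single point on those geometries. The setting, unless another is named: electronic energy, B3LYP-D3(BJ)/def2-SVP, the gas phase, with a barrier measured from the reactant at its lowest located minimum.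

At the level of the geometry, what does the climb come to? The calculation gives a barrier of 61.6 kcal/mol in electronic energy above the reactant at its lowest located minimum at B3LYP-D3(BJ)/def2-SVP in the gas phase. What stands there once the dispersion term is left out and the basis set is kept? A single point brings a barrier of 61.3 kcal/mol in electronic energy above the reactant at its lowest located minimum at B3LYP/def2-SVP//B3LYP-D3(BJ)/def2-SVP in the gas phase. And with another basis set, again with no dispersion term? Here the calculation arrives at a barrier of 58.9 kcal/mol in electronic energy above the reactant at its lowest located minimum at B3LYP/6-31G(d)//B3LYP-D3(BJ)/def2-SVP in the gas phase.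

Now the two sides themselves. On the right stand `CN=C=O` and `C=C(C)Oc1ccccc1`, each on its own. What separates them from the starting ring? Computed, the step has a reaction energy of 14.9 kcal/mol in electronic energy between the separate, relaxed molecules of the two sides at B3LYP-D3(BJ)/def2-SVP in the gas phase. Next to it stands a reaction energy of 8.8 kcal/mol in electronic energy between the separate, relaxed molecules of the two sides at B3LYP/def2-SVP//B3LYP-D3(BJ)/def2-SVP in the gas phase. The remaining level brings a reaction energy of 9.2 kcal/mol in electronic energy between the separate, relaxed molecules of the two sides at B3LYP/6-31G(d)//B3LYP-D3(BJ)/def2-SVP in the gas phase.

Which way, and by how much, does each barrier differ from the number at the geometry's own level? Take the level with the same basis set again. At B3LYP-D3(BJ)/def2-SVP, in electronic energy, the D3(BJ) dispersion term moves the barrier, counted from the reactant at its lowest located minimum, by 0.3 kcal/mol: the two values count as about the same. The other basis set remains to be asked about. Going from B3LYP-D3(BJ)/def2-SVP to B3LYP/6-31G(d)//B3LYP-D3(BJ)/def2-SVP, in electronic energy in the gas phase, lowers the barrier, counted from the reactant at its lowest located minimum, by 2.7 kcal/mol (this shift includes the effect of dropping the dispersion correction).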